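`[H]/N=[C:6](/N)[N:7](C)/[C:5](O)=[N:8]/[H]`

Where does C6 go? On seeing the structures, the forecaster thought of a carbon substituent sliding across a unit of nitrogen, carbon and nitrogen. The drawn reaction is `[H]/N=[C:6](/N)[N:7](C)/[C:5](O)=[N:8]/[H]>>[H]/N=[C:6](/N)[NH:8]/[C:5](O)=[N:7]/C`. In the reactant `[H]/N=[C:6](/N)[N:7](C)/[C:5](O)=[N:8]/[H]` the carbon C6, which carries an imino group and an amino group, is bonded to N7, and N7 also bears the methyl group. In the product `[H]/N=[C:6](/N)[NH:8]/[C:5](O)=[N:7]/C` the same C6 is bonded to N8. So N7-C6 breaks and C6-N8 forms, while C5, the carbon with the hydroxyl group, stays joined to N7 and N8 throughout. The reacting atoms C6, N7, C5 and N8 form a ring of four atoms at the transition state.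

What would such a crossing cost? The forecaster reasoned that a bridged ring of this size is an uncomfortable arrangement for a planar, unsaturated carbon. It reasoned that the migration lacks a clean orbital match, so the crossing should be expensive. The forecaster thought that the amino and imino groups on C6 and the hydroxyl group on C5 would help a partly ionic bridged arrangement somewhat, but it expected that this help would leave the step costly.

Where on the path would the saddle point lie? The forecaster argued that both termini are nitrogen atoms on the same carbon, so the transition state should be close to symmetric. It reasoned that reactant and product should lie near each other in energy, so the crossing was expected near the midpoint. The two partial bonds to C6 were expected to be alike in length and stretched beyond an ordinary single bond. The forecaster thought that the breaking bond would be the slightly shorter of the two, because it judged the nitrogen with the methyl group to be the better donor.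

A sceptic takes none of this on trust and asks for the geometry to begin with. What is the reference for a stretched bond? The optimised structures have N7-C6 measuring 1.44 Å at the reactant end of the path and C6-N8 measuring 1.42 Å at the product end of the path. How long is the new bond at the saddle point? There the calculation finds C6-N8 measuring 1.81 Å at the transition state. On that distance, the forecast of 2.00 Å for C6-N8 was 0.19 Å too long. And the bond that is being given up? The same structure shows N7-C6 measuring 1.83 Å. The forecast of 1.95 Å for N7-C6 was 0.12 Å too long, which counts as a hit.

Is this stationary point really the crossing between the two minima? It has a single imaginary frequency of 572i cm-1, and within that motion C6-N8 makes up 58% of the stretching of the two forming and breaking bonds in the imaginary mode. As for the course of the path, the path runs in one stage.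

Distances alone do not say how much bonding is left, and that needs a definition before any value: the charges are IAO charges and the bond orders are of Wiberg's kind, in the IAO basis, at B3LYP-D3(BJ)/def2-SVP. With that settled, the saddle point carries a C6-N8 bond order of 0.52 at the transition state and an N7-C6 bond order of 0.48. What of the two bonds from C5 that remain in place? They show an N7-C5 bond order of 1.47 and a C5-N8 bond order of 1.30. Does charge collect on the migrating carbon? The computed values are C6 with a charge of 0.34 e at the reactant end of the path and C6 with a charge of 0.40 e at the transition state.

How far along is the exchange as a whole? In the calculation, on average the two forming and breaking bonds stand at 51% of their change in bond order. Concerning the place of the saddle point on the path, the blind forecast that the transition state would be central holds: this is a central transition state.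

Only the energies remain, and they need their convention stated once: the level is M06-2X/def2-TZVP//B3LYP-D3(BJ)/def2-SVP in the gas phase and the energies are given in electronic energy, unless something else is named; a barrier is counted from the minimum at the reactant end of the path. How do the two ends compare? The step has a reaction energy in electronic energy between the minima at the two ends of the path at M06-2X/def2-TZVP//B3LYP-D3(BJ)/def2-SVP in the gas phase that comes to 0.1 kcal/mol. How high is the crossing? The path passes over a barrier in electronic energy above the minimum at the reactant end of the path at M06-2X/def2-TZVP//B3LYP-D3(BJ)/def2-SVP in the gas phase that comes to 53.4 kcal/mol. For the height, the blind forecast of 45.0 kcal/mol for the barrier in electronic energy above the minimum at the reactant end of the path at M06-2X/def2-TZVP//B3LYP-D3(BJ)/def2-SVP in the gas phase was 8.4 kcal/mol too low.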